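I look at what sits on the reacting atoms in `COCC[C:7]#[CH:5].C1CO[BH:2]O1>>COCC/[CH:7]=[CH:5]/[B:2]1OCCO1`. C5 carries one hydrogen and the triple bond. C7 carries a chain of two methylene groups ending in a methoxy group. B2 carries H2 and two ring oxygens. On the right, B2 stands on C5 and the former H2 stands on C7. So C5-B2 forms, C7-H2 forms and B2-H2 breaks.

As drawn, from left to right, this step is a hydroboration of an alkyne by a free monomeric borane, boron and hydrogen adding to one side over four centres.

Now the forecast made blind from these structures. The forecaster reasoned that the two oxygens would push lone-pair density into the empty boron p orbital. It reasoned that boron would lose Lewis acidity and that its first contact with the pi bond would be weak. The forecaster concluded that the addition should be reluctant without a catalyst. The forecaster reasoned that a carbon-carbon pi bond and the boron-hydrogen bond would give way to a carbon-hydrogen and a carbon-boron sigma bond. It expected the step to release energy. It reasoned that the alkoxy groups would strengthen the boron-hydrogen bond and make the new carbon-boron bond less favourable. The forecaster judged that the release should be trimmed a little for that.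

Before any energy I fix my terms: what follows is electronic energy at ωB97M-V/def2-TZVP on geometries from B3LYP-D3(BJ)/def2-SVP in the gas phase wherever nothing else is named, with each barrier counted from the separated molecules.

Now the climb itself. The calculation gives a barrier of 32.9 kcal/mol in electronic energy above the separated molecules at ωB97M-V/def2-TZVP//B3LYP-D3(BJ)/def2-SVP in the gas phase. On its height, the blind forecast of 28.0 kcal/mol for the barrier in electronic energy above the separated molecules at ωB97M-V/def2-TZVP//B3LYP-D3(BJ)/def2-SVP in the gas phase was 4.9 kcal/mol too low.

I commit to that and change the kind of energy. The first change gives me a barrier of 32.9 kcal/mol in electronic energy with zero-point energy above the separated molecules at ωB97M-V/def2-TZVP//B3LYP-D3(BJ)/def2-SVP in the gas phase.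

The enthalpy of activation is the enthalpy difference between the saddle point and the separated molecules, with zero-point and thermal energy included beside the electronic energy. I find a barrier of 32.4 kcal/mol in enthalpy above the separated molecules at ωB97M-V/def2-TZVP//B3LYP-D3(BJ)/def2-SVP in the gas phase.

The next kind brings a barrier of 44.9 kcal/mol in free energy (harmonic, 1 atm) above the separated molecules at ωB97M-V/def2-TZVP//B3LYP-D3(BJ)/def2-SVP in the gas phase.

The low modes are the next switch. I have a barrier of 45.5 kcal/mol in free energy (low modes after Grimme, 1 atm) above the separated molecules at ωB97M-V/def2-TZVP//B3LYP-D3(BJ)/def2-SVP in the gas phase.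

The standard state is the last switch. I have a barrier of 43.6 kcal/mol in free energy (low modes after Grimme, 1 M) above the separated molecules at ωB97M-V/def2-TZVP//B3LYP-D3(BJ)/def2-SVP in the gas phase.

Now I keep the geometries and change the method. With the saddle point and the minima on both sides kept as optimised at B3LYP-D3(BJ)/def2-SVP, the barrier in electronic energy above the separated molecules in the gas phase comes to 31.1 kcal/mol at B3LYP-D3(BJ)/def2-SVP, 24.6 kcal/mol at PBE0-D3(BJ)/def2-SVP, 28.5 kcal/mol at PBE0-D3(BJ)/def2-TZVP, 33.0 kcal/mol at ωB97X-D/6-311+G(d,p) and 32.9 kcal/mol at ωB97M-V/def2-TZVP. I take one shift from that row. In electronic energy in the gas phase, the change from B3LYP-D3(BJ)/def2-SVP to PBE0-D3(BJ)/def2-TZVP//B3LYP-D3(BJ)/def2-SVP lowers the barrier, counted from the separated molecules, by 2.6 kcal/mol.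

Last I change the surroundings, once for each of two models. Going from the gas phase to the SMD (solvation model based on density) continuum model of acetonitrile at B3LYP-D3(BJ)/def2-SVP, in electronic energy, moves the barrier, counted from the separated molecules, by 0.6 kcal/mol, which counts as about the same. Going from the gas phase to the SMD (solvation model based on density) continuum model of toluene at B3LYP-D3(BJ)/def2-SVP, in electronic energy, moves the barrier, counted from the separated molecules, by 0.4 kcal/mol, which counts as about the same.

The step leads to `COCC/C=C/B1OCCO1`. I find a reaction energy of -42.8 kcal/mol in electronic energy between the minima at the two ends of the path at ωB97M-V/def2-TZVP//B3LYP-D3(BJ)/def2-SVP in the gas phase. I record a reaction energy of -48.5 kcal/mol in electronic energy between the separate, relaxed molecules of the two sides at ωB97M-V/def2-TZVP//B3LYP-D3(BJ)/def2-SVP in the gas phase. The blind forecast of -33.0 kcal/mol for the reaction energy in electronic energy between the separate, relaxed molecules of the two sides at ωB97M-V/def2-TZVP//B3LYP-D3(BJ)/def2-SVP in the gas phase was 15.5 kcal/mol too high.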